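On the alkyne `C[C:9]#[CH:2]`, C9 carries a methyl group and C2 carries one hydrogen. On the sulfenic acid `COC(=O)C[S:1][OH:7]`, S1 carries the oxygen O7, with H7 on it, and a methylene group, whose carbon is bonded to the carbonyl carbon of a methyl ester. The product as drawn is `COC(=O)C[S@@:1]([C:9](C)=[CH2:2])=[O:7]`. The step drawn here, read from left to right, is a syn addition of a sulfenic acid to an alkyne over five centres, giving the vinyl sulfoxide. H7 leaves O7 and passes to C2: the O7-H7 bond breaks and the C2-H7 bond forms. In the same step the C9-S1 bond forms, joining sulfur to the alkyne carbon that bears the methyl group. The triple bond between C2 and C9 is drawn as a double bond in the product, where C2 is a terminal methylene carbon with two hydrogens, the former H7 and the one it had in the alkyne. O7, now without hydrogen, is drawn with a double bond to S1. The product's S1 is drawn with a defined configuration. Every barrier is taken from the separated molecules; one level serves throughout, B3LYP-D3(BJ)/def2-SVP, and the energies are electronic; the structures are the gas-phase ones throughout, and a solvent model is laid on them in single-point calculations. This step's barrier stands at 8.8 kcal/mol in the gas phase and at 10.7 kcal/mol in a conductor-like polarizable continuum model of acetonitrile: a change of +1.9 kcal/mol. Taking the 338 counted steps of the class together, the barrier shifts by a median of +3.0 kcal/mol, in eight of ten steps by +2.3 kcal/mol to +3.7 kcal/mol; this step, itself counted, lies below that span. If a further step of this class is in question, add 3.0 kcal/mol to the value in the gas phase, and the result estimates that step's barrier in the conductor-like model of acetonitrile; that estimate has a margin of 0.7 kcal/mol (so far does the span reach from its median); the margin speaks of the shift alone and leaves open whether the continuum model is right. With this step's own numbers the rule reads 8.8 kcal/mol plus 3.0 kcal/mol, or 11.8 kcal/mol, while the conductor-like model of acetonitrile gives 10.7 kcal/mol; the gap, 1.1 kcal/mol, lies outside the margin; the barrier in the gas phase, left as it is, lies 1.9 kcal/mol from the value computed in the conductor-like model of acetonitrile.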